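Student: When these two molecules join into a ring, what happens to the two new bonds along the way, and where is the top of the climb?

Let us begin with what the drawings show. One reactant is `[CH:2]#[N+:5][CH2-:3]`, a chain of three heavy atoms. C2 carries one hydrogen and is drawn with a triple bond to N5, which bears the formal positive charge. On the other side of N5 sits C3, a methylene end with the formal negative charge. The other reactant is `CC(=O)[C:8](C)=[CH2:1]`. Its carbon-carbon double bond joins C1, an unsubstituted methylene end, to C8, and C8 carries both a methyl group and an acetyl group. C8 has no hydrogen at all, while C1 has two.

The product is `CC(=O)[C@:8]1(C)[CH:2]=[N:5][CH2:3][CH2:1]1`, a five-membered ring. To make it, C2-C8 forms and C3-C1 forms. C8-C1 drops to a single bond, and C2-N5 drops from a triple to a double bond. In the ring C8 has four carbon neighbours: the methyl group, the acetyl carbon, C2 and C1. In the saddle point that was located, the acetyl carbonyl group is s-trans to the reacting C8-C1 double bond.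

That leaves several open questions. How long are the two new bonds at the start of the stretch in which the bonds change, and what is the energy there? Where on that stretch does the transition state lie? How high is the barrier? Does the path have one stage or several? And where do the atoms stand at the product end?

Two conventions are needed before any number. For the energies, the level is B3LYP-D3(BJ)/def2-SVP in the gas phase and the energies are given in electronic energy, unless something else is named; a barrier is counted from the complex of the two partners. For the bonds, by bond order is meant the Wiberg bond order in the IAO basis, by charge the IAO charge.

Look at the two carbon-carbon contacts at the reactant end: in the calculation, at 2% of the stretch of the path in which the bonds change the electronic energy at B3LYP-D3(BJ)/def2-SVP in the gas phase is 3.0 kcal/mol above the complex of the two partners, with C2-C8 at 2.81 Å (bond order 0.04), C3-C1 at 2.79 Å (0.06).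

Next, the location of the top. On this path the transition state comes at 32% of the stretch of the path in which the bonds change. In addition, judged by how far the bond changes have come, the transition state is early. The climb to that point comes out as a 6.7 kcal/mol barrier in electronic energy above the complex of the two partners at B3LYP-D3(BJ)/def2-SVP in the gas phase. A single-point energy on the same geometries gives an 8.3 kcal/mol barrier in electronic energy above the complex of the two partners at ωB97M-V/def2-TZVP//B3LYP-D3(BJ)/def2-SVP in the gas phase.

How does each new bond progress past the top? According to the computed bond orders, C3-C1 reaches half of its change at 46% of the stretch of the path in which the bonds change. For the other contact, C2-C8 reaches half of its change at 59% of that stretch. As for the form of the profile, the path has a single stage.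

What remains is the product end, where the things to look at are again the two ring-closing distances, their bond orders, and the energy. The computed path shows that at 97% of the stretch of the path in which the bonds change the electronic energy at B3LYP-D3(BJ)/def2-SVP in the gas phase is 51.8 kcal/mol below the complex of the two partners, with C2-C8 at 1.72 Å (bond order 0.86), C3-C1 at 1.60 Å (0.97).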